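What changes, atom by atom, when this azimine meets this alkene?

Begin with the drawing and with the groups on its reacting atoms: `CC(=O)[N-:4]/[N+:1](C)=[N:2]/C(F)(F)F.C[CH:8]=[CH2:9]>>CC(=O)[N:4]1[N:1](C)[N:2](C(F)(F)F)[C@@H:8](C)[CH2:9]1`.

As drawn, from left to right, this step is a 1,3-dipolar cycloaddition of an azimine to an alkene.

On the azimine, `CC(=O)[N-:4]/[N+:1](C)=[N:2]/C(F)(F)F`, the three nitrogens form an open chain, N4, N1 and N2. N4 bears an acetyl group and the formal negative charge. N1, the middle atom, bears a methyl group and the formal positive charge, and a double bond joins it to N2. N2 bears a trifluoromethyl group.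

The alkene, `[CH2:9]=[CH:8]C`, has a double bond between C8 and C9. C8 bears a methyl group and one hydrogen, and C9 is a methylene end.

On the right-hand side stands one neutral molecule, `CC(=O)[N:4]1[CH2:9][C@H:8](C)[N:2](C(F)(F)F)[N:1]1C`, with a five-membered ring of three nitrogens and two carbons. Two bonds form, each joining an end of the azimine chain to an alkene carbon: N2-C8 is new, and N4-C9 is new. What is gone is the double bond of each partner: N2-N1 drops to a single bond, and C8-C9 drops to a single bond. The formal charges on N4 and N1 are gone as well. In the product C8 is a stereocentre, drawn with one configuration.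

The comparison is of electronic energies in the gas phase; by reaction energy is meant the difference between the separate, relaxed molecules of the two sides; both levels are run on one set of geometries, from B3LYP-D3(BJ)/def2-SVP. This step's reaction energy is -42.1 kcal/mol at B3LYP/def2-SVP and -50.3 kcal/mol at B3LYP-D3(BJ)/def2-SVP: the reaction energy shifts by -8.2 kcal/mol. For this class (232 counted steps), the median shift is -9.4 kcal/mol and eight of ten fall between -10.9 kcal/mol and -7.8 kcal/mol; among those counted, this step lies inside that span. On a further step of the class, its reaction energy at B3LYP/def2-SVP less 9.4 kcal/mol stands for the one at B3LYP-D3(BJ)/def2-SVP, with a margin of 1.6 kcal/mol, that span's farthest reach from its median; that margin is on the change of level alone. Worked on this step, -42.1 kcal/mol less 9.4 kcal/mol makes -51.5 kcal/mol, against -50.3 kcal/mol at B3LYP-D3(BJ)/def2-SVP, 1.2 kcal/mol away, inside the margin.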